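Student: Here is a step, `C/[N+:9]([O-:1])=[CH:8]/C1CC1.C[C:6]#[C:5]Br>>C[N:9]1[O:1][C:6](C)=[C:5](Br)[C@H:8]1C1CC1`; where along its path does its saddle point lie, and where does that put it among steps of its kind?

Tutor: Start with the bonds that have to be made: C8-C5 and O1-C6 are the two that form. The step drawn here, read from left to right, is a 1,3-dipolar cycloaddition of a nitrone to an alkyne. Now go through the molecules atom by atom.

The left partner, `C/[N+:9]([O-:1])=[CH:8]/C1CC1`, is the nitrone. Its reacting atoms make a chain of three: O1, N9 and C8. O1 carries the formal negative charge and is bonded to N9 alone. N9 carries the formal positive charge, is double bonded to C8 and bears a methyl group. C8 bears one hydrogen and a cyclopropyl group, so a three-membered carbon ring stands directly next to a reacting atom.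

The right partner, `C[C:6]#[C:5]Br`, is the alkyne. Its reacting atoms are the two carbons of the triple bond, C5 and C6. C5 bears the bromine atom and C6 bears a methyl group, and neither carbon carries a hydrogen.

The drawn product tells us which atom goes where. C8 bonds to C5, the carbon with the bromine, and O1 bonds to C6, the carbon with the methyl group. C8-N9 drops to a single bond. C5-C6 drops to a double bond. N9-O1 is drawn as a single bond on both sides of the arrow, and no bond breaks as drawn, so every atom of the two partners stays in the one product.

That product is `C[N:9]1[O:1][C:6](C)=[C:5](Br)[C@H:8]1C1CC1`. Its ring has five atoms, in the order N9, O1, C6, C5, C8, and the formal charges on N9 and O1 are gone. The methyl group remains on N9, the other methyl group on C6 and the bromine on C5, and C8 keeps its hydrogen and its cyclopropyl group. C8 is now bonded to four different groups and is drawn with a defined configuration.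

At the saddle point the reacting atoms form a ring of five atoms.

How far a bond has come means the share that it has made of its change in Wiberg bond order between the path's two ends; energies are electronic, at B3LYP-D3(BJ)/def2-SVP, in the gas phase, counted from the complex of the two partners. 16.9 kcal/mol up to the saddle point, -44.1 kcal/mol from end to end of the path. The saddle point in numbers: C8-C5 2.23 Å (bond order 0.30) and O1-C6 2.17 Å (bond order 0.28). On the mean the two forming bonds have come 28% of their way at the saddle point; the 223 steps of its class computed alike show a median of 31%, eight of ten between 28% and 33%: this step lies at the lower edge of that span. Cut in two at their median reaction energy, -43.3 kcal/mol, these steps part so: the more downhill half has its saddle points at a median of 29%, the other half at 32%: in this class the bonds have come less far at the saddle points of the more downhill steps; this step is of the more downhill half. Over 87 classes computed alike the classes' saddle points lie at a median of 27% in the most downhill third of the classes, by their median reaction energies (-107.9 kcal/mol to -31.5 kcal/mol), of 39% in the middle third and of 51% in the third at the uphill end (-9.5 kcal/mol to +39.7 kcal/mol); this step's class, at -43.3 kcal/mol, stands in the first third; for related steps textbooks know this direction, the more downhill the earlier the saddle point, as the Hammond postulate.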